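`C[C:6](=[S:3])[O:5][c:1]1cccc(C(=O)C(F)(F)F)c1`

A: Start with the groups around the reacting atoms. O5 links the ring carbon C1 to C6, and C6 carries a methyl group and a double bond to S3. A trifluoroacetyl group stands on the same benzene ring, meta to C1.

B: And the step as drawn?

A: `C[C:6](=[S:3])[O:5][c:1]1cccc(C(=O)C(F)(F)F)c1>>C[C:6]([S:3][c:1]1cccc(C(=O)C(F)(F)F)c1)=[O:5]`

B: Which bonds change?

A: C1-S3 forms and C1-O5 breaks. O5-C6 rises to a double bond, and C6-S3 drops to a single bond. As drawn, from left to right, this step is a 1,3 shift of an aryl group from oxygen to sulfur in O-aryl thiono compounds.

B: Where do the structures for this step come from?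

A: The saddle point and the minima on both sides were optimised at B3LYP-D3(BJ)/def2-SVP. Every other level here is a single point on those structures.

B: Then three questions are open. How high is the barrier at the geometry's own level, what is the reaction energy there, and what does each single point give?

A: Energies are given in electronic energy at B3LYP-D3(BJ)/def2-SVP in the gas phase and a barrier is counted from the reactant at its lowest located minimum, unless something else is named. The calculation gives a barrier that comes to 40.8 kcal/mol in electronic energy above the reactant at its lowest located minimum at B3LYP-D3(BJ)/def2-SVP in the gas phase. For the whole step from reactant to product, it has a reaction energy that comes to -10.8 kcal/mol in electronic energy between the reactant and the product, each at its lowest located minimum at B3LYP-D3(BJ)/def2-SVP in the gas phase.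

B: Take B3LYP/6-31G(d) next.

A: That single point yields a barrier that comes to 40.7 kcal/mol in electronic energy above the reactant at its lowest located minimum at B3LYP/6-31G(d)//B3LYP-D3(BJ)/def2-SVP in the gas phase. Across the step it has a reaction energy that comes to -9.8 kcal/mol in electronic energy between the reactant and the product, each at its lowest located minimum at B3LYP/6-31G(d)//B3LYP-D3(BJ)/def2-SVP in the gas phase. With B3LYP-D3(BJ)/def2-SVP as the reference, B3LYP/6-31G(d)//B3LYP-D3(BJ)/def2-SVP moves the barrier, counted from the reactant at its lowest located minimum, by no more than 0.1 kcal/mol, in electronic energy in the gas phase: the two values count as about the same.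

B: Now a second basis set on the geometry's own functional, B3LYP-D3(BJ)/def2-TZVP.

A: Here the step has a barrier that comes to 38.7 kcal/mol in electronic energy above the reactant at its lowest located minimum at B3LYP-D3(BJ)/def2-TZVP//B3LYP-D3(BJ)/def2-SVP in the gas phase. Its two ends are separated by a reaction energy that comes to -13.2 kcal/mol in electronic energy between the reactant and the product, each at its lowest located minimum at B3LYP-D3(BJ)/def2-TZVP//B3LYP-D3(BJ)/def2-SVP in the gas phase. With B3LYP-D3(BJ)/def2-SVP as the reference, B3LYP-D3(BJ)/def2-TZVP//B3LYP-D3(BJ)/def2-SVP gives a barrier, counted from the reactant at its lowest located minimum, that is 2.1 kcal/mol lower, in electronic energy in the gas phase.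

B: Another functional, then: what does M06-2X/6-311+G(d,p) give?

A: The same structures carry a barrier that comes to 44.8 kcal/mol in electronic energy above the reactant at its lowest located minimum at M06-2X/6-311+G(d,p)//B3LYP-D3(BJ)/def2-SVP in the gas phase. From end to end the step shows a reaction energy that comes to -10.6 kcal/mol in electronic energy between the reactant and the product, each at its lowest located minimum at M06-2X/6-311+G(d,p)//B3LYP-D3(BJ)/def2-SVP in the gas phase. With B3LYP-D3(BJ)/def2-SVP as the reference, M06-2X/6-311+G(d,p)//B3LYP-D3(BJ)/def2-SVP gives a barrier, counted from the reactant at its lowest located minimum, that is 4.0 kcal/mol higher, in electronic energy in the gas phase.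

B: And with that functional on another basis set?

A: This single point returns a barrier that comes to 45.4 kcal/mol in electronic energy above the reactant at its lowest located minimum at M06-2X/def2-TZVP//B3LYP-D3(BJ)/def2-SVP in the gas phase. For the step as a whole it returns a reaction energy that comes to -10.6 kcal/mol in electronic energy between the reactant and the product, each at its lowest located minimum at M06-2X/def2-TZVP//B3LYP-D3(BJ)/def2-SVP in the gas phase. With B3LYP-D3(BJ)/def2-SVP as the reference, M06-2X/def2-TZVP//B3LYP-D3(BJ)/def2-SVP gives a barrier, counted from the reactant at its lowest located minimum, that is 4.6 kcal/mol higher, in electronic energy in the gas phase.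

B: One functional remains, at ωB97M-V/def2-TZVP. What are its two energies, and what is its shift?

A: On those structures the step has a barrier that comes to 42.8 kcal/mol in electronic energy above the reactant at its lowest located minimum at ωB97M-V/def2-TZVP//B3LYP-D3(BJ)/def2-SVP in the gas phase. Between its two ends lies a reaction energy that comes to -11.9 kcal/mol in electronic energy between the reactant and the product, each at its lowest located minimum at ωB97M-V/def2-TZVP//B3LYP-D3(BJ)/def2-SVP in the gas phase. With B3LYP-D3(BJ)/def2-SVP as the reference, ωB97M-V/def2-TZVP//B3LYP-D3(BJ)/def2-SVP gives a barrier, counted from the reactant at its lowest located minimum, that is 2.0 kcal/mol higher, in electronic energy in the gas phase.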